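`N#Cc1ccc([C:5]([CH:3]=[CH2:7])=[N+:6]=[N-:8])cc1`

The reacting atoms form an open chain, and its one substituent beyond hydrogen is a benzene ring on C5, with a cyano group para to the point of attachment: `N#Cc1ccc([C:5]([CH:3]=[CH2:7])=[N+:6]=[N-:8])cc1>>N#Cc1ccc([C:5]2=[CH:3][CH2:7][N:8]=[N:6]2)cc1`. The step drawn here, read from left to right, is a 1,5-electrocyclisation of a vinyldiazo compound to a 3H-pyrazole. In the reactant, C5 is the diazo carbon: it stands double-bonded to N6, which bears the formal positive charge, and N8 at the end of the chain bears the formal negative charge. The vinyl group on C5 has C3 as its inner carbon, with one hydrogen, and C7 as its terminal methylene end, with two. The new bond is C7-N8, between the two ends of the chain. C3-C5, drawn single in the reactant, rises to a double bond. C7-C3, drawn double in the reactant, drops to a single bond. C5 ends up singly bonded to N6, and both formal charges are gone from the drawing. The product is a five-membered ring that holds both nitrogens, with C7 as its methylene carbon and the cyanophenyl group on C5. The structures are the gas-phase ones throughout, and a solvent model is laid on them in single-point calculations; every barrier is taken from the reactant at its lowest located minimum; one level serves throughout, B3LYP-D3(BJ)/def2-SVP, and the energies are electronic. This step has a barrier of 23.8 kcal/mol in a conductor-like polarizable continuum model of acetonitrile and one of 23.2 kcal/mol in the SMD (solvation model based on density) continuum model of acetonitrile; that makes a shift of -0.6 kcal/mol. With 97 steps of this class counted, the same change of model shifts the barrier by -0.6 kcal/mol in the median, and by -0.7 kcal/mol to -0.3 kcal/mol in eight of ten; this step is one of the counted; it lies within that span. When a further step of the class is taken up, the estimate of the barrier in the SMD model of acetonitrile is the value in the conductor-like model of acetonitrile less 0.6 kcal/mol, in most cases within 0.3 kcal/mol (so far does the span reach from its median); the margin speaks of the shift alone and leaves open whether either model is right. Put to this step, the rule gives 23.8 kcal/mol less 0.6 kcal/mol, or 23.2 kcal/mol: to the tenth the barrier computed in the SMD model of acetonitrile; the barrier in the conductor-like model of acetonitrile, left as it is, lies 0.6 kcal/mol from the value computed in the SMD model of acetonitrile.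

How often such an estimate holds was counted on some computed cases of the class; for further cases it may hold less often.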